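`C[C:5]#[N+:4][S-:7].CC[C:8]#[C:9]C(=O)OC`

Two molecules stand on the left. In the one with sulfur, C5 carries a methyl group and is joined by a triple bond to N4, which bears a formal positive charge. N4 also holds S7, which bears a formal negative charge, so C5 and S7 are the two ends of a chain of three atoms. In the other molecule, the triple bond joins C8 and C9. Each of these carbons holds one group: C8 carries an ethyl group, and C9 carries the methyl ester group.

The reaction as drawn is `C[C:5]#[N+:4][S-:7].CC[C:8]#[C:9]C(=O)OC>>CC[c:8]1[s:7][n:4][c:5](C)[c:9]1C(=O)OC`. The step drawn here, read from left to right, is a 1,3-dipolar cycloaddition of a nitrile sulfide to an alkyne. Two bonds form, C5-C9 and S7-C8. The right side holds a ring of five atoms, and the two triple bonds of the left side are gone from it. On that ring, sulfur and nitrogen are neighbours. C8 keeps its ethyl group and sits on S7, C5 keeps its methyl group and sits on N4, and C9 keeps the ester group and lies between C8 and C5.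

The drawing says what is joined to what. The route between the two sides has to come from the calculation, and with it come energies and bond orders. The level is B3LYP-D3(BJ)/def2-SVP in the gas phase and the energies are given in electronic energy, unless something else is named; a barrier is counted from the complex of the two partners. Bond orders are Wiberg bond orders in the IAO basis. C5 and C9 are one pair of atoms to watch, S7 and C8 the other: at 3% of the stretch of the path in which the bonds change the electronic energy at B3LYP-D3(BJ)/def2-SVP in the gas phase is 10.7 kcal/mol above the complex of the two partners, with C5-C9 at 2.79 Å (bond order 0.04), S7-C8 at 2.84 Å (0.10).

Where does the transition state lie? The transition state comes at 28% of the stretch of the path in which the bonds change. Judged by how far the bond changes have come, the transition state is early.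

How high is it? The calculation gives a 14.3 kcal/mol barrier in electronic energy above the complex of the two partners at B3LYP-D3(BJ)/def2-SVP in the gas phase. Beside it stands a 15.7 kcal/mol barrier in electronic energy above the complex of the two partners at ωB97M-V/def2-TZVP//B3LYP-D3(BJ)/def2-SVP in the gas phase.

Does the path run through one stage or through several? The path runs in one stage.

Do C5-C9 and S7-C8 change together or one after the other? C5-C9 reaches half of its change at 51% of the stretch of the path in which the bonds change, and S7-C8 reaches half of its change at 52% of that stretch.

Back to C5-C9 and S7-C8: at 76% of the stretch of the path in which the bonds change the electronic energy at B3LYP-D3(BJ)/def2-SVP in the gas phase is 30.2 kcal/mol below the complex of the two partners, with C5-C9 at 1.60 Å (bond order 1.01), S7-C8 at 2.13 Å (0.92). At 76% of that stretch the path is not yet at its end: the energy there lies 43.2 kcal/mol above the minimum at the product end of the path. In the calculation the step has a reaction energy of -73.4 kcal/mol in electronic energy between the minima at the two ends of the path at B3LYP-D3(BJ)/def2-SVP in the gas phase.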